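`COc1ccccc1[C@@H:5]1[CH2:1][C:7](=O)[O:8]1`

C1-C7 and C5-O8 are the bonds to watch in `COc1ccccc1[C@@H:5]1[CH2:1][C:7](=O)[O:8]1>>COc1ccccc1[CH:5]=[CH2:1].O=[C:7]=[O:8]`. As drawn, from left to right, this step is a loss of carbon dioxide from a beta-lactone ([2+2] cycloreversion to an alkene). The reactant is a four-membered lactone, and its ring runs from C5 through C1, C7 and O8 back to C5. C7 is the carbonyl carbon of the lactone: it carries the exocyclic oxygen, the ring oxygen O8 and the methylene carbon C1. C5 carries one hydrogen and an ortho-methoxyphenyl group, and it is the one stereocentre of the reactant. Two molecules stand on the product side. C1-C7 breaks, and C5-O8 breaks. Carbon dioxide leaves with C7, O8 and the exocyclic oxygen, and in it O8-C7 rises to a double bond. C1-C5 rises to a double bond in the other product, ortho-methoxystyrene, whose vinyl group stands on the aryl ring at the position next to the methoxy group. In that alkene C5 is the inner carbon, bonded to the aryl ring, and C1 is the terminal carbon. A solvent model enters by single points alone, on the geometries optimised in the gas phase; all barriers rest on electronic energies from B3LYP-D3(BJ)/def2-SVP; as its zero a barrier has the reactant at its lowest located minimum. In the gas phase this step's barrier is 31.1 kcal/mol; in a conductor-like polarizable continuum model of toluene it is 27.0 kcal/mol: the change of medium shifts the barrier by -4.1 kcal/mol. Among the steps counted for the class, 172 in all, the same change of medium shifts the barrier by -2.1 kcal/mol in the median, and by -3.5 kcal/mol to -0.3 kcal/mol in eight of ten; this step, itself counted, lies below that span. For a further step that belongs to this class, the barrier in the conductor-like model of toluene is estimated as the one in the gas phase less 2.1 kcal/mol; the margin that goes with the estimate is 1.8 kcal/mol (so far does the span reach from its median); such a margin leaves the continuum model's own error aside; the margin of this class is larger than half of its median shift (1.8 kcal/mol against 2.1 kcal/mol): in eight of ten counted steps the barrier shifts the same way, by -3.5 kcal/mol at one end and -0.3 kcal/mol at the other. With this step's own numbers the rule reads 31.1 kcal/mol less 2.1 kcal/mol, or 29.0 kcal/mol; in the conductor-like model of toluene the calculation finds 27.0 kcal/mol, a distance of 2.0 kcal/mol, outside the margin; had nothing been taken off, 4.1 kcal/mol would lie between the two. This step's gas-phase barrier is better taken from ωB97M-V/def2-TZVP, which on the same geometries gives 38.3 kcal/mol.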